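The reaction as drawn: `CCOC(=O)CCS[C@H:1]1CCC(=O)N1.O=C1c2ccccc2C(=O)[N:2]1[O:6]>>CCOC(=O)CCS[C:1]1CCC(=O)N1.O=C1c2ccccc2C(=O)[N:2]1[OH:6]`. The substrate on the left holds a five-membered lactam ring, with an ethyl ester at the far end of a sulfur-bearing chain. C1 is the ring carbon that carries H1, the sulfur and the ring nitrogen. The phthalimide oxyl on the right has its radical oxygen O6 on the imide nitrogen N2. Between the two sides the C1-H1 bond breaks and the H1-O6 bond forms, which leaves C1 as a radical carbon and puts a hydrogen on O6. The reaction is a hydrogen atom transfer to the phthalimide N-oxyl radical.

The forecaster was given the drawings, the bonds that change, the method and the questions, and no number. The forecaster reasoned that C1 would be a favourable site, and that the ring nitrogen and the sulfur should both help to carry the radical left there. It judged that the step should be close to thermoneutral, perhaps mildly exothermic. The forecaster argued that the imide carbonyls should make O6 electrophilic and that C1 should be electron rich, so this polar match should lower the barrier. It reasoned that zero-point loss and the loss of floppy motions should roughly cancel in the free energy. The forecaster reasoned that a step close to thermoneutral should have a nearly central transition state. It reasoned that the oxygen-hydrogen bond would be the shorter by nature, so equal progress should leave the longer distance at carbon. A slight exothermicity should tip the structure a little early.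

Energies are gas-phase free energy (Grimme's treatment of low modes, at 298 K and 1 atm), counted from the partners' complex. The neural network potential OrbMol v2 supplied both geometries and energies. The potential stands in for ωB97M-V with def2-TZVPD. A small network taught on like steps at the potential's target DFT level adjusted the electronic energies and left the geometries unchanged.

The step carries a 15.6 kcal/mol barrier. The blind guess of 10.5 kcal/mol for the barrier was 5.1 kcal/mol too low. The overall step comes with an energy change of 0.6 kcal/mol from the first minimum to the last, where the products lie together as one complex. One conformer and arrangement of the partners was followed, and a lower one may exist.

Now for the geometry, beginning inside the imide, where the computed structures have N2-O6 measuring 1.25 Å at the path's reactant end, N2-O6 at 1.32 Å in the transition structure and N2-O6 at 1.36 Å at the product end of the path. On the carbon side, the computation finds C1-H1 of length 1.09 Å at the reactant end and C1-H1 at 1.29 Å in the transition state. The forecast of 1.28 Å for C1-H1 ended up 0.01 Å too short. On the oxygen side, the optimised structures have an H1-O6 distance of 0.98 Å at the product end and H1-O6 at 1.27 Å in the transition structure. The forecast of 1.24 Å for H1-O6 proved 0.03 Å too short. The drawing leaves out a hydrogen bond from the former H1 to a carbonyl oxygen (five bonds from C1), present at the end. The drawing leaves out a hydrogen bond from a hydrogen on nitrogen that stays on its atom to a carbonyl oxygen (two bonds from N2), present at the end. The correction enters the electronic energy only, and the thermal terms are the potential's own.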